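`FC(F)(F)Oc1c[n:5][c:2]([N:1]=[N+:6]=[N-:4])cn1>>FC(F)(F)Oc1c[n:5]2[n:4][n:6][n:1][c:2]2cn1`

`FC(F)(F)c1c[n:5][c:2]([N:1]=[N+:6]=[N-:4])cn1>>FC(F)(F)c1c[n:5]2[n:4][n:6][n:1][c:2]2cn1`

Taken from left to right as drawn, each of the two reactions is an azide-tetrazole ring closure.

Both reactions share the same working end. On the left-hand side, the trifluoromethoxy member and the trifluoromethyl member each carry an azide chain of N1, N6 and N4 on ring carbon C2 of a six-membered ring with two ring nitrogens, and ring nitrogen N5 is bonded to C2. On the right-hand side, each has a five-membered tetrazole ring of N5, N4, N6, N1 and C2, fused to the six-membered ring through N5 and C2. The new bond is N5-N4, and no bond is gone. C2-N1, drawn single on the left-hand side, gains double-bond character in the new ring. The plus charge on N6 and the minus charge on N4 are drawn on the left-hand side only. The one group that is changed stands on the ring carbon directly across from C2: a trifluoromethoxy group, attached through oxygen, in the trifluoromethoxy member, and a trifluoromethyl group, attached through carbon, in the trifluoromethyl member. A single hydrogen-bearing ring carbon separates that ring carbon from N5. On both sides of each reaction the group sits further off, neither on nor next to an atom whose bonds change.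

The four reaction energies are electronic energies, computed for the gas phase; both reaction energies are defined alike: the difference between the reactant and the product, each at its lowest located minimum, with the left-hand side subtracted; the structures of reactants and products were optimised once, at B3LYP-D3(BJ)/def2-SVP, and both levels use them; lower means more negative or less positive, and a lower member is named only where the two differ by more than 1.0 kcal/mol.

At B3LYP-D3(BJ)/def2-SVP, 6.0 kcal/mol is computed as the reaction energy of the trifluoromethoxy member, 4.2 kcal/mol as that of the trifluoromethyl member: the trifluoromethyl member is lower in reaction energy by 1.8 kcal/mol.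

Taken at B3LYP-D3(BJ)/def2-TZVP, the reaction energy is 5.8 kcal/mol in the trifluoromethoxy member's case and 4.0 kcal/mol in the trifluoromethyl member's: a difference of 1.8 kcal/mol, and the trifluoromethyl member lies lower.

On paper, the trifluoromethyl member's reaction forwards and the trifluoromethoxy member's backwards add up to an exchange, whose energy is the trifluoromethyl member's reaction energy less the trifluoromethoxy member's.

As the level changes, the trifluoromethoxy member's reaction energy shifts by -0.2 kcal/mol, the trifluoromethyl member's by -0.2 kcal/mol; the difference is -1.8 kcal/mol both times: unchanged to the tenth.

For this class the count runs over 447 pairs, which draw on 391 reactions: a reaction energy shifts by 0.1 kcal/mol in the median, a difference by 0.1 kcal/mol (sizes only); eight in ten differences change by 0.3 kcal/mol at most; ranking is possible at B3LYP-D3(BJ)/def2-SVP for 162 pairs: at B3LYP-D3(BJ)/def2-TZVP the ranking comes out the same in 153, opposite in none, too close to call in 9; the pairs counted for the class include this pair.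

Given a further pair from this class, the difference at B3LYP-D3(BJ)/def2-SVP is kept as the estimate at B3LYP-D3(BJ)/def2-TZVP, with 0.3 kcal/mol either way covering eight cases out of ten; of the 162 ranked pairs the ranking survives in 153; single reaction energies are shifted no more than differences in this class: 0.1 kcal/mol against 0.1 kcal/mol in the median; the 0.3 kcal/mol reflects how the differences scatter, not how accurate either level is.

In this pair the difference is the same to the tenth at both settings, within the rule's 0.3 kcal/mol; at B3LYP-D3(BJ)/def2-SVP as at B3LYP-D3(BJ)/def2-TZVP, the lower reaction energy belongs to the trifluoromethyl member.

How often such an estimate holds was counted on some computed cases of the class; for further cases it may hold less often.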